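`COC/[CH:9]=[CH:3]/[CH2:5][CH2:2]/[CH:7]=[CH:1]/C`

What does putting a carbamoyl group in place of a methoxymethyl group on C9 do to this rearrangement?

Begin with the bonds that have to be made and broken. C1-C9 forms and C2-C5 breaks, both in the same step. Around them the double bonds move: C7-C2 rises to a double bond, C5-C3 rises to a double bond, C1-C7 drops to a single bond and C3-C9 drops to a single bond. You can trace all of this in the labelled reaction of the methoxymethyl member, `COC/[CH:9]=[CH:3]/[CH2:5][CH2:2]/[CH:7]=[CH:1]/C>>COC[C@H:9]([C@@H:1](C)[CH:7]=[CH2:2])[CH:3]=[CH2:5]`, and the carbamoyl member does the same with its own reactant, `C/[CH:1]=[CH:7]/[CH2:2][CH2:5]/[CH:3]=[CH:9]/C(N)=O`.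

Now look at where the change sits. The varied group stands on C9, an atom that gains a bond in this step. In the methoxymethyl member, C9 carries a methylene carbon bearing the ether oxygen. In the carbamoyl member, C9 carries a carbon that is double-bonded to oxygen and bonded to nitrogen. C1 keeps its methyl group in both, and the chain between the two alkenes is the same.

That leaves several open questions. How high is each barrier? What happens at the new bond on C9? Does anything differ at the breaking bond, whose atom C5 stands two bonds away from C9? What charge does C9 carry? Where does each member end up?

Take the barrier to begin with, and one convention comes along with it: energies are given in electronic energy at ωB97M-V/def2-TZVP//B3LYP-D3(BJ)/def2-SVP in the gas phase, unless something else is named, and a barrier is counted from the reactant at its lowest located minimum. In the calculation, going from the carbamoyl member to the methoxymethyl member raises the barrier in electronic energy above the reactant at its lowest located minimum at ωB97M-V/def2-TZVP//B3LYP-D3(BJ)/def2-SVP in the gas phase by 2.3 kcal/mol, from 38.4 kcal/mol to 40.7 kcal/mol.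

Next, the transition states. In the methoxymethyl member the reacting atoms form a ring of six atoms, a chair. In the carbamoyl member they form a ring of six atoms, described as a chair, with the carbamoyl C=O s-cis to the reacting C3-C9 double bond.

The group stands on C9. The bond to ask about now is C1-C9. The optimised structures have C1-C9 measuring 2.12 Å at the transition state of the methoxymethyl member and C1-C9 measuring 2.15 Å at the transition state of the carbamoyl member.

Then move along the ring to the breaking bond, where C2-C5 at the transition state of the carbamoyl member, 2.23 Å, is longer than that bond at the transition state of the methoxymethyl member, 2.17 Å.

Now hold the two bonds of one member against each other. In the methoxymethyl case, C1-C9 at the transition state of the methoxymethyl member, 2.12 Å, is shorter than C2-C5, 2.17 Å. In the carbamoyl case, C2-C5 at the transition state of the carbamoyl member, 2.23 Å, is longer than C1-C9, 2.15 Å. As for the place on the path, the transition state is central in both members.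

What about charge? One more convention is needed here: the charges are IAO charges and the bond orders are of Wiberg's kind, in the IAO basis, at B3LYP-D3(BJ)/def2-SVP. At the atom that carries the group, the charge on C9 at the transition state of the carbamoyl member, -0.19 e, is more negative than that at the transition state of the methoxymethyl member, -0.14 e. Elsewhere in the ring, the two members are about the same in the charge on C1, the charge on C2 and the charge on C5, all at the transition state.

Where does each step end? The products are `[CH2:5]=[CH:3][C@H:9](COC)[C@@H:1](C)[CH:7]=[CH2:2]` and `[CH2:5]=[CH:3][C@H:9](C(N)=O)[C@@H:1](C)[CH:7]=[CH2:2]`, each with two vinyl groups on neighbouring carbons, C1 and C9. Comparing the two ends, the reaction energy in electronic energy between the separate, relaxed molecules of the two sides at ωB97M-V/def2-TZVP//B3LYP-D3(BJ)/def2-SVP in the gas phase for the carbamoyl member, 3.6 kcal/mol, is higher than that for the methoxymethyl member, 1.2 kcal/mol.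

Another pair of barriers comes from the method behind the geometries: the barrier in electronic energy above the reactant at its lowest located minimum at B3LYP-D3(BJ)/def2-SVP in the gas phase for the carbamoyl member, 32.1 kcal/mol, is lower than that for the methoxymethyl member, 34.7 kcal/mol.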